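`C[CH:3]([N:4]=[CH2:8])[C:5](=O)O`

On C3 of the acid `[CH2:8]=[N:4][CH:3](C)[C:5](=O)O` sit a methyl group, one hydrogen, a carboxylic acid group through its carbon C5, and the nitrogen N4; N4 in turn carries a methylene end, C8, through a double bond. The step as drawn is `C[CH:3]([N:4]=[CH2:8])[C:5](=O)O>>C[CH:3]=[N+:4]=[CH-:8].O=[CH:5]O`. Its class: steps of two public data sets, computed anew, in which bonds between the same elements form, break and change their order in the same pattern. C5 bears a doubly bonded oxygen and a hydroxyl group, and it is bonded to C3. C8 bears two hydrogens, one of them the named H8, and N4 is its sole heavy neighbour. The atoms C8, N4, C3 and C5 make up an open chain in the reactant, with C8 and C5 at its two ends, and H8 is the atom that passes from one end of this chain to the other. The C8-H8 bond breaks and the C5-H8 bond forms. The C3-C5 bond breaks in the same step, and the one molecule becomes two. C3-N4 rises to a double bond. The methyl group on C3 and the two oxygen atoms on C5 keep their bonds throughout. One product, `O=[CH:5]O`, is formic acid, in which C5 now bears the former H8 and carries no formal charge. The other product, `[CH-:8]=[N+:4]=[CH:3]C`, has C3 doubly bonded to N4 and N4 doubly bonded to C8, with a formal positive charge on N4 and a formal negative charge on C8, which has one hydrogen left. Electronic energies in the gas phase, barriers from the minimum at the reactant end of the path; both levels on geometries from B3LYP-D3(BJ)/def2-SVP. Between B3LYP/def2-SVP and B3LYP-D3(BJ)/def2-SVP this step's barrier moves by -0.1 kcal/mol: from 65.5 kcal/mol to 65.4 kcal/mol. The 48 steps of its class computed alike show -0.2 kcal/mol in the median for that change, eight of ten between -0.7 kcal/mol and +0.2 kcal/mol: this step lies inside that span. Between B3LYP/def2-SVP and B3LYP-D3(BJ)/def2-SVP the class's median move is small, -0.2 kcal/mol: on a next step of this class computed alike it is the allowance that counts: 0.5 kcal/mol around the barrier at B3LYP/def2-SVP with the median added, as in eight of ten or more of these steps. On this step itself 65.5 kcal/mol with the median added gives 65.3 kcal/mol, 0.1 kcal/mol from the 65.4 kcal/mol at B3LYP-D3(BJ)/def2-SVP: within that allowance; without the median added the miss is 0.1 kcal/mol; this step is one of the 48 steps counted.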